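`CC[n:3]1[n:8][c:9](C2CCCC2)[o:7][c:4]1=O`

An ethyl group on N3 and a cyclopentyl group on C9 are the two alkyl substituents of the reactant in `CC[n:3]1[n:8][c:9](C2CCCC2)[o:7][c:4]1=O>>CC[N-:3][N+:8]#[C:9]C1CCCC1.O=[C:4]=[O:7]`. As drawn, from left to right, this step is a loss of carbon dioxide from a 1,3,4-oxadiazol-2(3H)-one to a nitrile imine. The reactant `CC[n:3]1[n:8][c:9](C2CCCC2)[o:7][c:4]1=O` has a five-membered ring that runs N3, N8, C9, O7, C4 and closes back on N3, and C4 also carries an exocyclic carbonyl oxygen. None of the five ring atoms bears a hydrogen. Two ring bonds break, C9-O7 and N3-C4. C4 then stands with O7 and the carbonyl oxygen in carbon dioxide, `O=[C:4]=[O:7]`, where C4-O7 is drawn as a double bond. The other product, the nitrile imine `CC[N-:3][N+:8]#[C:9]C1CCCC1`, is an open chain of N3, N8 and C9, with a formal negative charge on N3 and a formal positive charge on N8. C9-N8 is drawn there as a triple bond. In this chain, N3 has as its two neighbours N8 and the methylene carbon of the ethyl group, and C9 has N8 and the attached carbon of the cyclopentyl group. A solvent model enters by single points alone, on the geometries optimised in the gas phase; the barriers told here are electronic energies, all at B3LYP-D3(BJ)/def2-SVP; as its zero a barrier has the reactant at its lowest located minimum. This step's barrier is 51.6 kcal/mol in the gas phase and 49.1 kcal/mol in a conductor-like polarizable continuum model of toluene, and the shift is -2.5 kcal/mol. Among the steps counted for the class, 111 in all, the shifts centre on a median of -2.1 kcal/mol, with eight of ten inside -2.8 kcal/mol to -1.4 kcal/mol; this step belongs to those counted and lies within that span. Turning to a further step of this class, the barrier in the conductor-like model of toluene is estimated as the one in the gas phase less 2.1 kcal/mol; that estimate has a margin of 0.7 kcal/mol, the farthest that the span runs from its median; that margin is on the change of medium alone. This step's barrier by the rule is 51.6 kcal/mol less 2.1 kcal/mol, which is 49.5 kcal/mol, beside 49.1 kcal/mol computed in the conductor-like model of toluene; the two lie 0.4 kcal/mol apart, inside the margin; the barrier in the gas phase, left as it is, lies 2.5 kcal/mol from the value computed in the conductor-like model of toluene.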